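`F[C:5]([CH:3]=[CH2:4])=[CH2:9].O=C1NC(=O)[CH:8]=[CH:7]1`

Notes to self, starting with the ring in which everything happens. At the saddle point the reacting atoms C3, C4, C5, C9, C7 and C8 form a ring of six atoms, and the approach is exo. The two partners are the diene `F[C:5]([CH:3]=[CH2:4])=[CH2:9]`, which carries the fluorine on C5, and the cyclic imide `O=C1NC(=O)[CH:8]=[CH:7]1`, whose ring double bond is C7-C8.

Reading the bond changes off the drawings. C4-C7 forms and C9-C8 forms; these are the two new bonds. C4-C3 drops to a single bond, C5-C9 drops to a single bond, and C7-C8 drops to a single bond. C3-C5 rises to a double bond. The product `O=C1NC(=O)[C@@H:8]2[CH2:9][C:5](F)=[CH:3][CH2:4][C@H:7]12` has a new carbon ring that shares C7 and C8 with the imide ring, and the fluorine still stands on C5, now at the remaining double bond.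

On the method: the saddle point and the minima on both sides were optimised at B3LYP-D3(BJ)/def2-SVP in the gas phase. The two other levels are single points on those same structures. Keep that in mind whenever a barrier from these notes gets quoted.

Questions to carry along. How high is the barrier at the geometry's own level? What does each of the two other levels make of it? How much energy does the step release at each level? By how much does each level differ from the geometry's own?

Convention before any energy: unless something else is named, an energy here is an electronic energy at B3LYP-D3(BJ)/def2-SVP in the gas phase, and a barrier is counted from the separated molecules.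

Barriers, all three levels side by side: the barrier in electronic energy above the separated molecules in the gas phase, always with the saddle point and the minima on both sides as optimised at B3LYP-D3(BJ)/def2-SVP, comes to 10.0 kcal/mol at B3LYP-D3(BJ)/def2-SVP, 13.7 kcal/mol at M06-2X/6-311+G(d,p) and 8.3 kcal/mol at PBE0-D3(BJ)/def2-SVP.

Reaction energies next, same order of levels. For the geometry's own level the calculation gives a reaction energy of -46.6 kcal/mol in electronic energy between the separate, relaxed molecules of the two sides at B3LYP-D3(BJ)/def2-SVP in the gas phase. The single points on the same structures yield a reaction energy of -47.4 kcal/mol in electronic energy between the separate, relaxed molecules of the two sides at M06-2X/6-311+G(d,p)//B3LYP-D3(BJ)/def2-SVP in the gas phase. The third entry is a reaction energy of -56.9 kcal/mol in electronic energy between the separate, relaxed molecules of the two sides at PBE0-D3(BJ)/def2-SVP//B3LYP-D3(BJ)/def2-SVP in the gas phase.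

Now the shifts of the barrier against the geometry's own level. Going from B3LYP-D3(BJ)/def2-SVP to M06-2X/6-311+G(d,p)//B3LYP-D3(BJ)/def2-SVP, in electronic energy in the gas phase, raises the barrier, counted from the separated molecules, by 3.6 kcal/mol. Going from B3LYP-D3(BJ)/def2-SVP to PBE0-D3(BJ)/def2-SVP//B3LYP-D3(BJ)/def2-SVP, in electronic energy in the gas phase, lowers the barrier, counted from the separated molecules, by 1.8 kcal/mol.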